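Question: what takes place in the step `C[C:7](=O)[n:6]1[n:4][c:1](C)[cH:5][cH:8]1>>C[C:7](=O)[n:4]1[c:1](C)[cH:5][cH:8][n:6]1`, and how high is its barrier? In this step a carbon-nitrogen bond forms and a carbon-nitrogen bond breaks; the steps of its class, steps that start from one molecule, taken from two public data sets and computed anew, all share this pattern of bonds between the same elements. For the class it counts which bonds change and which of them share an atom, nothing else in the molecule; no member has more than 9 non-hydrogen atoms.

In the reactant, an acetyl group sits on N6 through its carbonyl carbon C7, and C7 bears a methyl group and a doubly bonded oxygen besides. N4, the ring neighbour of N6, carries no substituent. The next atom along from N4 is C1, which bears a methyl group; C5 and C8 complete the ring and carry one hydrogen each. The molecule is a pyrazole, and its ring has five members, two adjacent nitrogens and three carbons. In the drawn form with localised bonds, the ring holds a double bond between C1 and N4 and another between C8 and C5, while N6 is joined by single bonds to N4, C8 and C7. At the carbonyl carbon, N6-C7 breaks and C7-N4 forms. Around the ring, C1-N4 drops to a single bond, C8-C5 drops to a single bond, N6-C8 rises to a double bond and C1-C5 rises to a double bond. The product carries the acetyl group on N4, directly beside the methyl-bearing C1, and N6 now bears no substituent.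

One level throughout, B3LYP-D3(BJ)/def2-SVP, geometries and harmonic frequencies included; 298.15 K, an ideal gas at 1 atm; in this class one molecule passes through the saddle point; each barrier is taken from the minimum at the reactant end of the path. The Gibbs free energy of activation is the electronic barrier plus the changes in zero-point energy and thermal enthalpy, plus the entropy term, which is minus the temperature times the change in entropy. The electronic barrier of this step, 44.4 kcal/mol, becomes 43.2 kcal/mol in free energy: the correction amounts to -1.2 kcal/mol. Counted over 49 of the class's steps, the correction has a median of -1.8 kcal/mol; the middle four fifths reach from -3.2 kcal/mol to -1.0 kcal/mol; the step told here lies inside that range. A margin of 1.4 kcal/mol around the electronic barrier less 1.8 kcal/mol took in at least four in five of these steps: keep it for a further step. 44.4 kcal/mol less 1.8 kcal/mol leaves 42.6 kcal/mol; computed: 43.2 kcal/mol; the gap, 0.6 kcal/mol, lies inside the margin.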